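`FC(F)(F)/[CH:7]=[CH:6]/[O:9][CH2:2][C:3]#[CH:5]>>FC(F)(F)[C@H:7]([CH:5]=[C:3]=[CH2:2])[CH:6]=[O:9]`

`CCOC(=O)/[CH:7]=[CH:6]/[O:9][CH2:2][C:3]#[CH:5]>>CCOC(=O)[C@H:7]([CH:5]=[C:3]=[CH2:2])[CH:6]=[O:9]`

The two reactions drawn here belong to one class: read from left to right, each is a propargyl Claisen-type [3,3]-sigmatropic rearrangement to an allene.

The single change between the two structures is the group on C7: the trifluoromethyl member carries a trifluoromethyl group there, and the ethoxycarbonyl member carries an ethyl ester joined through its carbonyl carbon. Each reactant is a propargyl vinyl ether. C7 and C6 are the vinyl carbons, C6 bears O9, and O9 leads through the methylene carbon C2 to the alkyne carbons C3 and C5. In both reactions the new bond C7-C5 forms and O9-C2 breaks. C6-O9 rises to a double bond, C7-C6 drops to a single bond, C2-C3 rises to a double bond, and the triple bond C3-C5 becomes a double bond. The varied group therefore sits directly on a reacting atom, one that gains a bond. The atoms of the group beyond its link to C7 stand outside the reacting atoms. The products are allenyl aldehydes: C6 and O9 form the aldehyde group, and C5, C3 and C2 form the allene with a methylene end. C7 is a stereocentre in each product, bearing its hydrogen, C6, C5 and the varied group.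

Both levels are asked on one set of geometries, optimised at B3LYP-D3(BJ)/def2-SVP; either member's barrier starts from the reactant at its lowest located minimum; every barrier below is an electronic energy in the gas phase; at 1.0 kcal/mol or less a gap counts as too close to call.

The trifluoromethyl member's barrier stands at 30.8 kcal/mol and the ethoxycarbonyl member's at 32.6 kcal/mol at B3LYP/def2-SVP; between the two lies a gap of 1.8 kcal/mol, the trifluoromethyl member being the lower.

At B3LYP-D3(BJ)/def2-SVP the calculation gives 28.1 kcal/mol for the trifluoromethyl member and 30.2 kcal/mol for the ethoxycarbonyl member, a gap of 2.1 kcal/mol with the trifluoromethyl member as the lower.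

The change from B3LYP/def2-SVP to B3LYP-D3(BJ)/def2-SVP moves the trifluoromethyl member's barrier by -2.7 kcal/mol and the ethoxycarbonyl member's by -2.4 kcal/mol: the gap (the ethoxycarbonyl member's barrier less the trifluoromethyl member's) goes from +1.8 kcal/mol to +2.1 kcal/mol and so moves by 0.3 kcal/mol.

Across 79 counted pairs of 54 reactions in this class, barriers move by 2.8 kcal/mol in the median, gaps by 0.6 kcal/mol, each taken without its sign; in eight of ten pairs the gap moves by 0.9 kcal/mol at most; counted over the 65 pairs whose gap is called at B3LYP/def2-SVP: the same order at B3LYP-D3(BJ)/def2-SVP in 59, the other order in none, too close to call in 6; the count holds this pair too.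

When a further pair of the class is taken up, what the gap is at B3LYP/def2-SVP serves as the estimate at B3LYP-D3(BJ)/def2-SVP, and 0.9 kcal/mol is what eight of ten keep within; a single barrier is another matter: its median move, 2.8 kcal/mol, is at least twice the gap's, 0.6 kcal/mol; how true either level is lies outside these numbers.

This pair's own move of the gap, 0.3 kcal/mol, lies within the 0.9 kcal/mol of eight in ten; the order of the two holds, with the trifluoromethyl member the lower at B3LYP/def2-SVP as at B3LYP-D3(BJ)/def2-SVP.

How often such an estimate holds was counted on some computed cases of the class; for further cases it may hold less often.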